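The forecaster could see the structures, the list of bonds that change, the level and the medium, but it could see no number from the calculation. The step in question is this one: `C/[CH:7]=[CH:6]\[CH2:5][O:9]O>>C[C@@H:7]([O:9]O)[CH:6]=[CH2:5]`. In the reactant, O9 is bonded to C5, C5 to C6, and a double bond joins C6 to C7, which carries the methyl group. In the product, O9 is bonded to C7 and the double bond joins C5 and C6. So C7-O9 forms, C5-O9 breaks, C6-C7 drops to a single bond and C5-C6 rises to a double bond.

What might such a shift cost? The forecaster reasoned that a concerted shift over this allyl unit would be disfavoured by its orbitals. It expected partial overlap at both ends to bring only a small gain. The oxygen should then be nearly detached at the transition state, with an allyl fragment and a hydroperoxyl fragment in weak association. The forecaster argued that this would cost a large share of the carbon-oxygen bond energy. Allylic delocalisation over C5, C6 and C7 and weak bonding of the oxygen to both ends should pay back only part of that cost.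

Where should O9 sit at that point? The forecaster reasoned that the methyl group on C7 would help that end carry radical or cationic character. It expected the bond to this secondary carbon to form slightly later, with O9 a little closer to C5 than to C7. Both distances should be long and similar.

How far along the path should the transition state lie? The forecaster judged that the oxygen would have left one carbon about as much as it had approached the other. It concluded that the transition state should lie roughly midway between reactant and product.

How high is the barrier? The level is B3LYP-D3(BJ)/def2-SVP in the gas phase and the energies are given in electronic energy, unless something else is named; a barrier is counted from the minimum at the reactant end of the path. The calculation arrives at a barrier in electronic energy above the minimum at the reactant end of the path at M06-2X/def2-TZVP//B3LYP-D3(BJ)/def2-SVP in the gas phase that comes to 61.9 kcal/mol. Beside it stands a barrier in electronic energy above the minimum at the reactant end of the path at ωB97M-V/def2-TZVP//B3LYP-D3(BJ)/def2-SVP in the gas phase that comes to 57.4 kcal/mol. Last comes a barrier in electronic energy above the minimum at the reactant end of the path at B3LYP-D3(BJ)/def2-SVP in the gas phase that comes to 51.0 kcal/mol. The blind forecast of 42.0 kcal/mol for the barrier in electronic energy above the minimum at the reactant end of the path at B3LYP-D3(BJ)/def2-SVP in the gas phase lies 9.0 kcal/mol under the calculated value.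

What do the two carbon-oxygen distances come to? The bond to C5 has a C5-O9 distance of 1.42 Å at the reactant end of the path and a C5-O9 distance of 2.19 Å at the transition state. The forecast of 2.30 Å for C5-O9 is 0.11 Å longer than the calculated value and counts as a hit. The new bond to C7 has a C7-O9 distance of 2.24 Å and a C7-O9 distance of 1.42 Å at the product end of the path. The blind forecast of 2.40 Å for C7-O9 at the transition state is 0.16 Å longer than the calculated value.

What motion carries the atoms across the saddle point? The structure there has a single imaginary frequency of 276i cm-1. C7-O9 makes up 47% of the stretching of the two forming and breaking bonds in the imaginary mode, and C5-O9 makes up 53% of the stretching of the two forming and breaking bonds in the imaginary mode.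

What happens to the charges on the atoms at the two ends of the shift? The charges are IAO charges and the bond orders are of Wiberg's kind, in the IAO basis. The migrating oxygen pairs O9 with a charge of -0.23 e at the reactant end of the path with O9 with a charge of -0.34 e at the transition state. The carbon that lets it go appears as C5 with a charge of -0.03 e at the reactant end of the path and C5 with a charge of -0.16 e at the transition state. The carbon that receives it appears as C7 with a charge of -0.10 e at the reactant end of the path and C7 with a charge of 0.00 e at the transition state.

How far have the bonds come? The optimised saddle point has a bond order of 0.35 for C7-O9 and a bond order of 0.39 for C5-O9. Within the carbon chain it has a bond order of 1.45 for C6-C7 and a bond order of 1.48 for C5-C6. C7-O9 has covered 36% of the way to its product bond order, and C5-O9 has covered 59% of the way to its product bond order. By this measure the oxygen has left C5 more than it has approached C7, whereas the forecaster expected the two to be about equal. On average the two forming and breaking bonds stand at 47% of their change in bond order. The blind forecast that the transition state would be central holds: this is a central transition state.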